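Exam task: trace the step `FC(F)(F)[C:1]#[N+:5][O-:6].C/[CH:2]=[N:3]/C>>C[C@@H:2]1[O:6][N:5]=[C:1](C(F)(F)F)[N:3]1C` from the reactant end of its path to the product end, and state where the transition state lies and how the two new bonds share the path.

The ring in which the bonds change has five atoms: C1, N5, O6, C2 and N3. As drawn, from left to right, this step is a 1,3-dipolar cycloaddition of a nitrile oxide to an imine. Three of the five atoms belong to `[O-:6][N+:5]#[C:1]C(F)(F)F`: C1 carries the trifluoromethyl group and is triply bonded to N5, N5 bears the formal positive charge, and O6, bonded to N5, bears the formal negative charge. The other two belong to `C/[CH:2]=[N:3]/C`: C2 carries a methyl group and one hydrogen, N3 carries the second methyl group, and a double bond joins C2 to N3. Two bonds form, C1-N3 and O6-C2. N3-C2 drops to a single bond, and C1-N5, triple in the reactant, stands as a double bond in the ring as drawn. The formal charges on N5 and O6 are gone from the ring as drawn. C1 keeps its trifluoromethyl group, and C2 and N3 keep their methyl groups. Two points remain open: the place of the transition state and the sequence of the new bonds.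

For what comes now, the bond orders are of Wiberg's kind, in the IAO basis and the charges are IAO charges. Unless something else is named, an energy here is an electronic energy at B3LYP-D3(BJ)/def2-SVP in the gas phase, and a barrier is counted from the complex of the two partners.

Where does the transition state lie? The transition state lies at 14% of the stretch of the path in which the bonds change. C1-N3 and O6-C2 are the two contacts to read at that saddle point: at 14% of the stretch of the path in which the bonds change the electronic energy at B3LYP-D3(BJ)/def2-SVP in the gas phase is 10.1 kcal/mol above the complex of the two partners, with C1-N3 at 1.93 Å (bond order 0.37), O6-C2 at 3.12 Å (0.06). The climb to this saddle point comes out as a 10.1 kcal/mol barrier in electronic energy above the complex of the two partners at B3LYP-D3(BJ)/def2-SVP in the gas phase. Beside it the calculation places a 12.4 kcal/mol barrier in electronic energy above the complex of the two partners at ωB97M-V/def2-TZVP//B3LYP-D3(BJ)/def2-SVP in the gas phase.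

Which of the two new bonds has come further at this point? C1-N3 is further along than O6-C2 at the transition state. How far have C1-N3 and O6-C2 come at the transition state? The two forming bonds have made 20% of their change in bond order at the transition state, on average: by that measure (under 40% early, over 60% late) it is early; where it lies on the way, in per cent of the stretch, is another measure.

Do the two bonds change together or one after the other? Along the path O6-C2 lags behind C1-N3. In figures, C1-N3 is half changed at 19% of the stretch of the path in which the bonds change, and O6-C2 is half changed at 67% of that stretch. The path runs in two stages through a single transition state, with no minimum between them.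

O6 and C2 are now the atoms to watch: at 76% of the stretch of the path in which the bonds change the electronic energy at B3LYP-D3(BJ)/def2-SVP in the gas phase is 23.0 kcal/mol below the complex of the two partners, with C1-N3 at 1.43 Å (bond order 0.99), O6-C2 at 1.75 Å (0.68). At 76% of that stretch the path is not yet at its end: the energy there lies 14.6 kcal/mol above the minimum at the product end of the path. The calculation gives a reaction energy of -37.6 kcal/mol in electronic energy between the minima at the two ends of the path at B3LYP-D3(BJ)/def2-SVP in the gas phase. With the geometries unchanged, a better level, ωB97M-V/def2-TZVP, gives this step a reaction energy of -45.6 kcal/mol.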